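Let us begin with what our forecaster could see, and what it could not. It sees the structures, the bonds that change, the level, the medium and what is asked, and it sees no number of the calculation. We put the same drawing on the board: `CC(C)C[c:7]1[n:6][n:2][n:9](-c2ccccc2)[n:8]1>>CC(C)C[C:7]#[N+:8][N-:9]c1ccccc1.[N:6]#[N:2]`. As drawn, from left to right, this step is a loss of dinitrogen from a 2,5-disubstituted tetrazole to a nitrile imine.

Read the ring with us. It has five atoms. C7 carries the isobutyl group, N9 carries the phenyl group, and N8 stands between those two. N6 and N2 make up the other arc of the ring. Two bonds break, C7-N6 and N9-N2, so N6 and N2 leave as dinitrogen while C7, N8 and N9 stay joined.

The forecaster reasoned that a ring like this should need strong heating. It argued that the stability of the departing dinitrogen should pay back part of the price of opening the ring, and it guessed a barrier on those terms. The forecaster reasoned that N9-N2 should be intrinsically weaker than C7-N6. It expected N9-N2 to be the more advanced bond at the transition state, and it expected C7-N6 to lag. The forecaster judged that dinitrogen should repay only part of what the ring gives up. It expected a central transition state, roughly midway along the path.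

Now we turn to the calculation and walk along the path. The path runs in one stage, and the transition state carries a single imaginary frequency of 433i cm-1. We take the carbon-nitrogen bond of the ring now: on the board go C7-N6 measuring 1.36 Å at the reactant end of the path and beside it C7-N6 measuring 1.77 Å at the transition state. The forecast of 1.85 Å for C7-N6 came out 0.08 Å too long, which counts as a hit. Next to that we write the nitrogen-nitrogen bond, with N9-N2 measuring 1.33 Å at the reactant end of the path and beside it N9-N2 measuring 2.20 Å at the transition state. The forecast of 2.05 Å for N9-N2 came out 0.15 Å too short, which counts as a hit.

With both distances on the board, we can ask how high the climb is. For that we agree on terms: what follows is electronic energy at ωB97X-D/def2-SVP on geometries from B3LYP-D3(BJ)/def2-SVP in the gas phase wherever nothing else is named, with each barrier counted from the reactant at its lowest located minimum. We look at where the path ends, and there we have a reaction energy in electronic energy between the separate, relaxed molecules of the two sides at ωB97X-D/def2-SVP//B3LYP-D3(BJ)/def2-SVP in the gas phase that comes to 27.9 kcal/mol. What do surroundings do to the climb? Going from the gas phase to the SMD (solvation model based on density) continuum model of acetonitrile at B3LYP-D3(BJ)/def2-SVP, in electronic energy, raises the barrier, counted from the reactant at its lowest located minimum, by 1.5 kcal/mol. Going from the gas phase to the SMD (solvation model based on density) continuum model of toluene at B3LYP-D3(BJ)/def2-SVP, in electronic energy, moves the barrier, counted from the reactant at its lowest located minimum, by 1.0 kcal/mol, which counts as about the same. Now the height itself, level by level. The barrier in electronic energy above the reactant at its lowest located minimum in the gas phase, always with the saddle point and the minima on both sides as optimised at B3LYP-D3(BJ)/def2-SVP, comes to 38.5 kcal/mol at B3LYP-D3(BJ)/def2-SVP, 38.1 kcal/mol at B3LYP/6-31G(d), 46.3 kcal/mol at ωB97M-V/def2-TZVP, 46.4 kcal/mol at ωB97X-D/def2-TZVP and 49.4 kcal/mol at ωB97X-D/def2-SVP. The blind forecast of 38.0 kcal/mol for the barrier in electronic energy above the reactant at its lowest located minimum at ωB97X-D/def2-SVP//B3LYP-D3(BJ)/def2-SVP in the gas phase came out 11.4 kcal/mol too low.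

How does the transition state look? We need one more agreement on terms: by bond order is meant the Wiberg bond order in the IAO basis, by charge the IAO charge, at B3LYP-D3(BJ)/def2-SVP. For the charges, we write N9 with a charge of 0.15 e at the reactant end of the path and N9 with a charge of -0.18 e at the transition state. At the departing end we write N6 with a charge of -0.21 e at the reactant end of the path and N6 with a charge of -0.05 e at the transition state. Its partner gives N2 with a charge of -0.10 e at the reactant end of the path and N2 with a charge of -0.04 e at the transition state. Inside the two fragments we have C7-N8 with a bond order of 1.89 and N2-N6 with a bond order of 2.51. The bond order of N9-N2 at the transition state, 0.30, is smaller than that of C7-N6, 0.54. In the motion across the saddle, C7-N6 makes up 88% of the stretching of the two breaking bonds in the imaginary mode, and N9-N2 makes up 12% of the stretching of the two breaking bonds in the imaginary mode. Along the bond orders, along the path C7-N6 lags behind N9-N2. How far have the two bonds come? C7-N6 has made 59% of its change in bond order at the transition state, and N9-N2 has made 76% of its change in bond order. The two breaking bonds have made 68% of their change in bond order on average, and we note a synchronicity of 0.88 at the transition state. The blind forecast that the transition state would be central does not hold: this is a late transition state. With the geometries unchanged, a better level, ωB97M-V/def2-TZVP, gives this step a reaction energy of +21.8 kcal/mol.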